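Step notes, structures first, as drawn: `c1(c(cc(OC)c2c(c(/[CH:3]=[N:2]\c3ccc(F)cc3)oc21)C)OC)C#N.C1COC[CH:6]=[C:10]1[N:11]1[C@H]([C:1](=O)[OH:7])CCC1>>C1COC[C@@H:6]([C@H:3]([NH:2]c2ccc(F)cc2)c2oc3c(c2C)c(cc(OC)c3C#N)OC)/[C:10]1=[N+:11]1\CCC[C@H]1[C:1]([O-:7])=O`. C3 is the imine carbon. It carries one hydrogen, sits on the furan ring of the benzofuran and is double-bonded to N2, which bears the fluorophenyl group. The furan oxygen and the methyl-bearing ring carbon stand next to the carbon that holds C3, and the cyano group and two methoxy groups sit on the benzene ring. On the other partner, C6 is the enamine carbon with one hydrogen. It is double-bonded to C10 and lies one methylene away from the ring oxygen. C10 carries N11, the proline nitrogen, and the ring carbon next to N11 holds the carboxylic acid, with C1, O7 and H7.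

Two bonds have to form, C3-C6 and N2-H7, and one has to break, H7-O7. C3-N2 and C10-C6 drop to single bonds, and N11-C10 rises to a double bond. The product carries a positive charge on N11 and a negative one on O7. The step is an addition of a proline enamine to an imine.

The forecaster pictured one cyclic event. It reasoned that contact between the acid and N2 would offset much of the intrinsic cost in energy. Bringing the two molecules together was expected to add a free-energy cost at the standard state. The forecaster concluded that this cost would shape the barrier. The forecaster judged the transition state to be fairly late for an addition, because the zwitterion should be high in energy. It inferred a fairly short C3-C6 bond. It argued that the basic N2 would pull strongly on the acidic proton. It expected the transfer to remain incomplete.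

Now the calculation. For the acid, the reference is H7-O7 at 1.00 Å in the path's first minimum. The saddle point shows a C3-C6 length of 2.13 Å and N2-H7 at 1.05 Å and H7-O7 at 1.63 Å at the saddle. The forecast of 2.05 Å for C3-C6 is 0.08 Å shorter than the calculated value. On the breaking bond: the forecast of 1.15 Å for H7-O7 is 0.48 Å shorter than the calculated value.

GFN2-xTB provided the Wiberg bond orders. For the three drawn bond changes the computation finds C3-C6 with a bond order of 0.37 in the transition state, N2-H7 with a bond order of 0.80 and H7-O7 with a bond order of 0.10. The enamine unit shows C10-C6 with a bond order of 1.32 and N11-C10 with a bond order of 1.39. On the imine and the acid the values are C3-N2 with a bond order of 1.34 and O7-C1 with a bond order of 1.42. The other side of the step has a C3-C6 length of 1.58 Å at the path's product end and N2-H7 at 1.02 Å at the path's end.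

How high is the step? Values are gas-phase free energy (low modes after Grimme, 1 atm and 298 K), counted from the isolated molecules, if nothing else is said. OrbMol v2 (a neural network potential) yielded both geometries and energies. The step carries a barrier of 21.8 kcal/mol. The blind guess of 18.0 kcal/mol for the barrier lies 3.8 kcal/mol under the calculated value. The balance of the step is a reaction energy that comes to 4.7 kcal/mol between the isolated, relaxed molecules of the two sides. The path was followed from a single initial conformer. The potential imitates ωB97M-V with def2-TZVPD. The energy of the saddle point was lowered by three tenths of a kcal/mol, a correction fitted to DFT on related steps.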